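Look at the drawing before anything else. The reactant is `[H]/N=C(\C=O)CC(=C)CO`, and with its labels it reads `[H]/[N:5]=[C:7](\C=O)C[C:4](=C)[CH2:8][OH:9]`. N5 is an imine nitrogen, doubly bonded to C7, and C7 also carries an aldehyde group. One methylene group links C7 to C4. C4 bears a terminal methylene group and the hydroxymethyl arm, whose carbon is C8, whose oxygen is O9 and whose hydroxyl hydrogen is H9.

What has to happen to reach `[CH2:8]=[O:9]` and `C=[C:4]1C[C:7]1([NH2:5])C=O`? Four bonds are redrawn. C7-C4 forms and closes a three-membered ring. N5-H9 forms, and the nitrogen becomes an amine. C8-C4 breaks and O9-H9 breaks, which sets formaldehyde free. C8-O9 rises to a double bond, and C7-N5 drops to a single bond. Count the reacting atoms round, O9, C8, C4, C7, N5 and H9, and you have a ring of six atoms at the transition state.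

What would you say from the structures alone? A forecaster who saw no number reasoned that cutting a carbon-carbon bond would be the hard part. It reasoned that the small ring being made should give back too little to pay for that cut, so the barrier was expected to be high. The forecaster thought the products should lie level with the reactant or above it, so it expected a late transition state. The forecaster pictured the hydroxyl hydrogen as easily given up, and it expected O9-H9 to change before N5-H9. The ring closure was expected to trail the fragmentation and the hydrogen shift, so the path should run in two stages through one transition state.

Now walk the path. Two conventions come beforehand. On energies, barriers are counted from the minimum at the reactant end of the path; unless something else is named they are given in electronic energy, in the gas phase, at B3LYP-D3(BJ)/def2-SVP. On bonding, the bond orders are of Wiberg's kind, in the IAO basis.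

Where do the atoms stand at the reactant end? Keep your eye on H9 and its two neighbours, and on the two carbon-carbon contacts at C4: 1% into the stretch of the path in which the bonds change, the electronic energy at B3LYP-D3(BJ)/def2-SVP in the gas phase stands at 8.6 kcal/mol above the minimum at the reactant end of the path; C7-C4 is 2.22 Å long (bond order 0.06), N5-H9 is 1.71 Å long (0.14), C8-C4 is 1.56 Å long (0.97), O9-H9 is 0.98 Å long (0.74).

Which partner of H9 moves before the other? On the sequence of the two bonds to hydrogen: the blind forecast that O9-H9 would change before N5-H9 along the path does not hold: along the path O9-H9 and N5-H9 change together. And the new ring bond against the hydroxyl bond? Here the calculation finds that along the path C7-C4 lags behind O9-H9. On the number of stages: the blind forecast that the path would run in two stages does not hold: along the path the bonds change in one stage.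

How high is the top? At the geometry's own level the calculation gives a barrier of 64.8 kcal/mol in electronic energy above the minimum at the reactant end of the path at B3LYP-D3(BJ)/def2-SVP in the gas phase. Single points on the same geometries give a barrier of 73.0 kcal/mol in electronic energy above the minimum at the reactant end of the path at ωB97M-V/def2-TZVP//B3LYP-D3(BJ)/def2-SVP in the gas phase. On the height: the blind forecast of 50.0 kcal/mol for the barrier in electronic energy above the minimum at the reactant end of the path at B3LYP-D3(BJ)/def2-SVP in the gas phase came out 14.8 kcal/mol too low.

Where on the path does that top lie? The calculation finds that the transition state comes at 57% of the stretch of the path in which the bonds change. On its position: the blind forecast that the transition state would be late holds: judged by how far the bond changes have come, the transition state is late.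

Go on to the product end and look at the same four bonds once again, now with formaldehyde leaving the ring: 99% into the stretch of the path in which the bonds change, the electronic energy at B3LYP-D3(BJ)/def2-SVP in the gas phase stands at 50.4 kcal/mol above the minimum at the reactant end of the path; C7-C4 is 1.55 Å long (bond order 0.86), N5-H9 is 1.02 Å long (0.86), C8-C4 is 2.46 Å long (0.08), O9-H9 is 1.89 Å long (0.05).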